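`[Cl:8][C:3][Cl:7].Fc1cccc([C:1]#[C:6]C(F)(F)F)c1`

Three carbons react in this step, C1, C6 and C3, and the drawing puts different groups on each: `[Cl:8][C:3][Cl:7].Fc1cccc([C:1]#[C:6]C(F)(F)F)c1>>Fc1cccc([C:1]2=[C:6](C(F)(F)F)[C@:3]2([Cl:8])[Cl:7])c1`. The step drawn here, read from left to right, is an addition of a singlet carbene to an alkyne (a cyclopropene forms).

What stands on the left side? Two molecules stand there. One is the carbene, which is C3 bearing Cl7 and Cl8 and bonded to nothing else. The other is the alkyne, whose triple bond joins C1 and C6. C1 bears a benzene ring, and that ring carries a fluorine atom meta to the ring carbon joined to C1. C6 bears a trifluoromethyl group. C1, C6 and C3 carry no hydrogen.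

What stands on the right side? One molecule stands there, and it holds both partners of the left side in a single skeleton. Two bonds form, C3-C1 and C3-C6, and they close a three-membered ring.

Which bonds are gone? As drawn, none is gone: C1-C6, a triple bond on the left, is a double bond on the right, and that double bond lies inside the new ring.

What surrounds each ring atom on the right? C3, with two partners on the left, has four on the right: C1, C6, Cl7 and Cl8. C1 has three partners, namely C6, C3 and the benzene ring. C6 likewise has three, namely C1, C3 and the carbon of the trifluoromethyl group.

Electronic energies in the gas phase are used throughout; by reaction energy is meant the difference between the separate, relaxed molecules of the two sides; both levels are run on one set of geometries, from B3LYP-D3(BJ)/def2-SVP.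

The reaction energy of this step is -74.1 kcal/mol at B3LYP-D3(BJ)/def2-SVP, -65.8 kcal/mol at B3LYP-D3(BJ)/def2-TZVP, a shift of +8.3 kcal/mol.

For this class (239 counted steps), the same change of level shifts the reaction energy by +8.1 kcal/mol in the median, by +6.8 kcal/mol to +9.2 kcal/mol in eight of ten; among those counted, this step lies inside that span.

For a further step of this class, add 8.1 kcal/mol to the value at B3LYP-D3(BJ)/def2-SVP, and the result estimates that step's reaction energy at B3LYP-D3(BJ)/def2-TZVP, allowing 1.3 kcal/mol (how far that span reaches from its median); it is the shift's spread that the margin measures: how near either level comes to the true value is another matter.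

Worked on this step, -74.1 kcal/mol plus 8.1 kcal/mol makes -66.0 kcal/mol; at B3LYP-D3(BJ)/def2-TZVP the calculation gives -65.8 kcal/mol; the two values lie 0.2 kcal/mol apart, inside the margin.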